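`COC(OC)/C(C)=[C:4]1\[CH2:7][C:3](=O)[O:8]1`

The bonds to watch are C7-C4, C3-O8, C7-C3 and O8-C4, in the reaction `COC(OC)/C(C)=[C:4]1\[CH2:7][C:3](=O)[O:8]1>>COC(OC)C(C)=[C:4]=[O:8].O=[C:3]=[CH2:7]`. The step drawn here, read from left to right, is a [2+2] cycloreversion of a 4-alkylidene beta-lactone to two ketenes.

Start with the reactant, `COC(OC)/C(C)=C1\CC(=O)O1`, or with its labels, `COC(OC)/C(C)=[C:4]1\[CH2:7][C:3](=O)[O:8]1`. Its core is a four-membered ring of C4, C7, C3 and O8. C3 is the carbonyl carbon of the lactone: it carries a double bond to an oxygen outside the ring, and its two ring neighbours are the ring oxygen O8 and the methylene carbon C7. C7 bears two hydrogens and no other group. C4 is bonded to O8 and C7 in the ring, and it has a double bond out of the ring to an alkene carbon. That alkene carbon bears a methyl group and an acetal carbon, which in turn carries one hydrogen and two methoxy groups.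

Two bonds break, C7-C4 and C3-O8, and they lie on opposite sides of the ring. Between the two remaining ring bonds there is a division of labour: C7-C3 rises to a double bond, and O8-C4 rises to a double bond. The ring opens into two separate molecules, each a ketene. In `COC(OC)C(C)=[C:4]=[O:8]`, C4 now bears a double bond to O8 beside its double bond to the alkene carbon. In `[CH2:7]=[C:3]=O`, C3 now bears a double bond to C7 beside its double bond to the carbonyl oxygen, and C7 is a methylene end.

The geometries come from B3LYP-D3(BJ)/def2-SVP; the barriers, electronic energies in the gas phase, count from the reactant at its lowest located minimum. Between B3LYP-D3(BJ)/def2-SVP and ωB97M-V/def2-TZVP this step's barrier moves by +2.3 kcal/mol: from 45.2 kcal/mol to 47.5 kcal/mol. The 55 steps of its class computed alike show +2.0 kcal/mol in the median for that change, eight of ten between +0.8 kcal/mol and +3.6 kcal/mol: this step lies inside that span. What to allow for on a next step of this class computed alike: 1.6 kcal/mol around the barrier at B3LYP-D3(BJ)/def2-SVP with the class's median added, as in eight of ten or more of these steps. For this step too the sum came within the allowance: 47.2 kcal/mol, 0.3 kcal/mol from its barrier at ωB97M-V/def2-TZVP; taken as it is, the barrier at B3LYP-D3(BJ)/def2-SVP misses that at ωB97M-V/def2-TZVP by 2.3 kcal/mol; this step is one of the 55 steps counted.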